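`O=[C:8]=[CH:4]Cl.CC(C)(C)C[CH:2]=[O:6]`

Two bonds have to be made, C4-C2 and C8-O6. In the same step C4-C8 drops to a single bond and C2-O6 drops to a single bond. The reactant `O=[C:8]=[CH:4]Cl` brings C4, which carries the chlorine, and C8, which carries a doubly bonded oxygen. The reactant `CC(C)(C)C[CH:2]=[O:6]` brings O6 and C2, and C2 carries a methylene group that ends in a tert-butyl group. The product `CC(C)(C)C[C@@H:2]1[O:6][C:8](=O)[C@H:4]1Cl` contains a four-membered ring. Going round that ring, the atoms run C2, C4, C8, O6, with the chlorine still on C4 and the carbon chain still on C2. How high is the saddle point between the two separate molecules and this ring? Does the word barrier name one number here, and if there are several, how far apart do they lie? The level is ωB97M-V/def2-TZVP//B3LYP-D3(BJ)/def2-SVP in the gas phase and the energies are given in electronic energy, unless something else is named; a barrier is counted from the separated molecules. For this step the calculation finds a 15.7 kcal/mol barrier in electronic energy above the separated molecules at ωB97M-V/def2-TZVP//B3LYP-D3(BJ)/def2-SVP in the gas phase.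

What does the zero-point motion of the vibrations contribute? The same saddle point then carries a 17.4 kcal/mol barrier in electronic energy with zero-point energy above the separated molecules at ωB97M-V/def2-TZVP//B3LYP-D3(BJ)/def2-SVP in the gas phase. Put as a shift, going from electronic energy to electronic energy with zero-point energy at B3LYP-D3(BJ)/def2-SVP in the gas phase raises the barrier, counted from the separated molecules, by 1.7 kcal/mol. The next kind of energy on the way gives a 16.7 kcal/mol barrier in enthalpy above the separated molecules at ωB97M-V/def2-TZVP//B3LYP-D3(BJ)/def2-SVP in the gas phase.

Where does the saddle point stand once free energy is quoted? The computed figure is a 30.0 kcal/mol barrier in free energy (harmonic, 1 atm) above the separated molecules at ωB97M-V/def2-TZVP//B3LYP-D3(BJ)/def2-SVP in the gas phase. As a shift, going from electronic energy to free energy (harmonic, 1 atm) at B3LYP-D3(BJ)/def2-SVP in the gas phase raises the barrier, counted from the separated molecules, by 14.3 kcal/mol.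

How much hangs on the treatment of the low vibrational modes? The alternative treatment yields a 30.7 kcal/mol barrier in free energy (low modes after Grimme, 1 atm) above the separated molecules at ωB97M-V/def2-TZVP//B3LYP-D3(BJ)/def2-SVP in the gas phase. Measured from the bare electronic figure, going from electronic energy to free energy (low modes after Grimme, 1 atm) at B3LYP-D3(BJ)/def2-SVP in the gas phase raises the barrier, counted from the separated molecules, by 15.0 kcal/mol.

The standard state of a free energy names the reference concentration of each species, which for a dissolved species is a set molarity and for a gas a set pressure. With the molar reference the step carries a 28.1 kcal/mol barrier in free energy (harmonic, 1 M) above the separated molecules at ωB97M-V/def2-TZVP//B3LYP-D3(BJ)/def2-SVP in the gas phase. The corresponding shift is a clause of its own: going from electronic energy to free energy (harmonic, 1 M) at B3LYP-D3(BJ)/def2-SVP in the gas phase raises the barrier, counted from the separated molecules, by 12.4 kcal/mol. Pairing the molar reference with the alternative treatment of the low modes yields a 28.8 kcal/mol barrier in free energy (low modes after Grimme, 1 M) above the separated molecules at ωB97M-V/def2-TZVP//B3LYP-D3(BJ)/def2-SVP in the gas phase. For this last pairing, going from electronic energy to free energy (low modes after Grimme, 1 M) at B3LYP-D3(BJ)/def2-SVP in the gas phase raises the barrier, counted from the separated molecules, by 13.2 kcal/mol.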